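In `FC(F)(F)/[CH:3]=[CH:2]/[CH:7]=[CH2:8]` a trifluoromethyl group stands on C3, at one terminus of the chain of C3, C2, C7 and C8, and the other terminus, C8, is a methylene end. In `N#CCOC(=O)[CH:6]=[CH2:1]` an ester group stands on C6, the ester oxygen carries a methylene group bearing a cyano group, and the neighbouring C1 is a methylene end. The two molecules give `N#CCOC(=O)[C@@H:6]1[C@@H:3](C(F)(F)F)[CH:2]=[CH:7][CH2:8][CH2:1]1`. As drawn, from left to right, this step is a Diels-Alder reaction. Reading the two sides against each other, C8-C1 forms and C3-C6 forms. C7-C2 rises to a double bond, and C8-C7, C2-C3 and C1-C6 each drop to a single bond. The product holds a ring of six carbon atoms, with the trifluoromethyl group and the ester group on neighbouring ring atoms. In the optimised saddle point the reacting atoms form a ring of six atoms, and its shape is exo, with the ester carbonyl group s-cis to the reacting C1-C6 double bond.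

How high is this saddle point above the two starting molecules? Is that height one number, or does it depend on how the energy of the same structures is evaluated? What follows is electronic energy at ωB97M-V/def2-TZVP on geometries from B3LYP-D3(BJ)/def2-SVP in the gas phase wherever nothing else is named, with each barrier counted from the separated molecules. This saddle point has a barrier in electronic energy above the separated molecules at ωB97M-V/def2-TZVP//B3LYP-D3(BJ)/def2-SVP in the gas phase that comes to 16.9 kcal/mol.

What happens when the structures stay and the method of evaluating their energy changes? Keeping the structures of the saddle point and of the minima on both sides as B3LYP-D3(BJ)/def2-SVP gave them, the barrier in electronic energy above the separated molecules in the gas phase is 8.9 kcal/mol at B3LYP-D3(BJ)/def2-SVP, 8.2 kcal/mol at B3LYP-D3(BJ)/6-31G(d), 14.5 kcal/mol at B3LYP-D3(BJ)/def2-TZVP, 14.0 kcal/mol at M06-2X/6-311+G(d,p) and 16.9 kcal/mol at ωB97M-V/def2-TZVP. Each of these values can also be set against the level that supplied the geometries. In that comparison, going from B3LYP-D3(BJ)/def2-SVP to B3LYP-D3(BJ)/6-31G(d)//B3LYP-D3(BJ)/def2-SVP, in electronic energy in the gas phase, moves the barrier, counted from the separated molecules, by 0.7 kcal/mol, which counts as about the same. A second comparison concerns the basis set within the same functional: going from B3LYP-D3(BJ)/def2-SVP to B3LYP-D3(BJ)/def2-TZVP//B3LYP-D3(BJ)/def2-SVP, in electronic energy in the gas phase, raises the barrier, counted from the separated molecules, by 5.6 kcal/mol. A third concerns the change of functional and basis set: going from B3LYP-D3(BJ)/def2-SVP to M06-2X/6-311+G(d,p)//B3LYP-D3(BJ)/def2-SVP, in electronic energy in the gas phase, raises the barrier, counted from the separated molecules, by 5.1 kcal/mol.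

What does a surrounding continuum do to the barrier? Two solvents enter here, each through two continuum models. Going from the gas phase to a conductor-like polarizable continuum model of acetonitrile at B3LYP-D3(BJ)/def2-SVP, in electronic energy, moves the barrier, counted from the separated molecules, by 1.0 kcal/mol, which counts as about the same. With the second model of that solvent, going from the gas phase to the SMD (solvation model based on density) continuum model of acetonitrile at B3LYP-D3(BJ)/def2-SVP, in electronic energy, moves the barrier, counted from the separated molecules, by 0.2 kcal/mol, which counts as about the same. Turning to the other solvent, going from the gas phase to a conductor-like polarizable continuum model of toluene at B3LYP-D3(BJ)/def2-SVP, in electronic energy, moves the barrier, counted from the separated molecules, by 0.6 kcal/mol, which counts as about the same. With its second model, going from the gas phase to the SMD (solvation model based on density) continuum model of toluene at B3LYP-D3(BJ)/def2-SVP, in electronic energy, moves the barrier, counted from the separated molecules, by 0.3 kcal/mol, which counts as about the same.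

Where does the step lead once the ring has closed? The step has a -42.1 kcal/mol reaction energy in electronic energy between the minima at the two ends of the path at B3LYP-D3(BJ)/def2-SVP in the gas phase. It also has a -44.3 kcal/mol reaction energy in electronic energy between the minima at the two ends of the path at ωB97M-V/def2-TZVP//B3LYP-D3(BJ)/def2-SVP in the gas phase.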